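Which bonds have to be made and which broken, atom label by atom label, in `C[N:8]1[C:7](=[O:5])[C:9](=O)[CH:3]=[C:6]1C(F)F>>C/[N:8]=[C:6](\C(F)F)[CH:3]=[C:9]=O.[C-:7]#[O+:5]`? The step drawn here, read from left to right, is a loss of carbon monoxide from a pyrrole-2,3-dione to an imidoylketene. Go through the reactant and the products and you find two bonds that break, N8-C7 and C7-C9, and none that forms. What is the reactant? It is a five-membered ring of N8, C7, C9, C3 and C6. C7 and C9 are both carbonyl carbons, C7 with O5 as its oxygen, and N8 carries a methyl group. C3 bears one hydrogen and is double-bonded to C6, which carries the difluoromethyl group. What do you get once both bonds are gone? C7 and O5 leave as a molecule of their own, `[C-]#[O+]`, with a triple bond drawn between them in place of the double bond. The open chain left behind is `C/[N:8]=[C:6](/[CH:3]=[C:9]=O)C(F)F`. There N8-C6 rises to a double bond, C9-C3 rises to a double bond and C3-C6 drops to a single bond. C9 carries two double bonds, one to C3 and one to its oxygen. The zero of every barrier is the reactant at its lowest located minimum; barriers are told in electronic energy, at B3LYP-D3(BJ)/def2-SVP; the geometries are those optimised in the gas phase, and a solvent model enters by single-point energies on them. For this step a barrier of 44.3 kcal/mol in the gas phase stands beside one of 46.6 kcal/mol in a conductor-like polarizable continuum model of toluene; the shift with the change of medium is +2.3 kcal/mol. With 245 steps of this class counted, this change of medium moves the barrier by +2.8 kcal/mol in the median; +2.1 kcal/mol to +3.2 kcal/mol covers eight of ten steps; this step, itself counted, lies within that span. Turning to a further step of this class, to get the barrier in the conductor-like model of toluene, add 2.8 kcal/mol to the one in the gas phase, plus or minus 0.7 kcal/mol (so far does the span reach from its median); what the margin covers is the shift's spread among the counted steps, not a model's error. Taking this step as the case, 44.3 kcal/mol plus 2.8 kcal/mol is 47.1 kcal/mol, and the calculation in the conductor-like model of toluene has 46.6 kcal/mol; the gap, 0.5 kcal/mol, lies inside the margin; had nothing been added, 2.3 kcal/mol would lie between the two.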